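The forecaster could see two drawn structures, the list of bonds that change, and nothing else: no geometry, no energy, no bond order. The starting material is `[H]/N=C1/C(O)CC(=O)C1C`, a five-membered carbon ring that carries a ketone, a hydroxyl group, a methyl group and an imine whose nitrogen bears a hydrogen. The product is the open chain `C/C=C(\O)CC(O)C#N`, an enol at one end and a cyano group at the other. With labels the step reads `C[CH:5]1[C:8](=[O:9])CC(O)/[C:6]1=[N:7]/[H]>>C/[CH:5]=[C:8](/CC(O)[C:6]#[N:7])[OH:9]`.

The bookkeeping can be read straight off these drawings. H7 leaves N7 and ends up on O9, so the N7-H7 bond breaks and the O9-H7 bond forms. The ring bond C5-C6 breaks, and that opens the ring. C6-N7 rises to a triple bond, C8-C5 rises to a double bond, and C8-O9 drops to a single bond. The atoms H7, N7, C6, C5, C8 and O9 make up the ring of six reacting atoms.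

The forecaster reasoned that cleaving a carbon-carbon single bond would be costly. It thought that several things would pay part of this back: the opening of the small ring, the cyano group as a stable home for the electrons, and an enol helped by its methyl group. The forecaster judged that passing the hydrogen from nitrogen to oxygen around a cyclic array would be comfortable. Weighing these, it expected a barrier that would be high without being extreme. On the hydrogen, the forecaster argued that a proton should move easily while the carbon-carbon bond should stretch reluctantly. It therefore expected H7 to lie roughly midway between N7 and O9, and it guessed that H7 would be somewhat closer to the oxygen. The forecaster concluded that the transition state would be central, reasoning that enol and nitrile would develop only once the heavy atoms had separated.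

Now the optimised saddle point, starting with the hydrogen. The bond to nitrogen begins with N7-H7 measuring 1.02 Å at the reactant end of the path, and the calculation finds N7-H7 measuring 1.16 Å at the transition state. The forecast of 1.35 Å for N7-H7 was 0.19 Å too long. On the oxygen side the saddle point has O9-H7 measuring 1.50 Å, against O9-H7 measuring 0.97 Å at the product end of the path. For this contact, the blind forecast of 1.20 Å for O9-H7 at the transition state was 0.30 Å too short. The ring bond shows C5-C6 measuring 1.51 Å at the reactant end of the path and C5-C6 measuring 2.31 Å at the transition state.

Bond orders say how far each change has come; the charges are IAO charges and the bond orders are of Wiberg's kind, in the IAO basis, at B3LYP-D3(BJ)/def2-SVP. For the ring bond, C5-C6 has made 71% of its change in bond order at the transition state. For the two bonds to hydrogen, N7-H7 has made 32% of its change in bond order, and O9-H7 has made 29% of its change in bond order. The ring bond is thus ahead of the hydrogen, against the forecaster's expectation that the proton would move easily and the carbon-carbon bond stretch reluctantly. On average the three forming and breaking bonds stand at 44% of their change in bond order. As to where the saddle point sits between the two ends, the blind forecast that the transition state would be central holds: the transition state is central.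

That leaves the height of the climb. A word on conventions: energies are given in electronic energy at ωB97M-V/def2-TZVP//B3LYP-D3(BJ)/def2-SVP in the gas phase, unless something else is named, and a barrier is counted from the minimum at the reactant end of the path. The ring opening itself comes with a 19.7 kcal/mol reaction energy in electronic energy between the minima at the two ends of the path at ωB97M-V/def2-TZVP//B3LYP-D3(BJ)/def2-SVP in the gas phase. Reaching the saddle point takes a barrier of 76.2 kcal/mol in electronic energy above the minimum at the reactant end of the path at ωB97M-V/def2-TZVP//B3LYP-D3(BJ)/def2-SVP in the gas phase. The blind forecast of 42.0 kcal/mol for the barrier in electronic energy above the minimum at the reactant end of the path at ωB97M-V/def2-TZVP//B3LYP-D3(BJ)/def2-SVP in the gas phase was 34.2 kcal/mol too low.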